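Let us begin at the reactant end of the path, where every bond is still as drawn. You have two molecules. One is `C/[N+:1]([O-:8])=[CH:7]/C1CC1`: N1 carries a methyl group and a formal positive charge, O8 carries the formal negative charge, and C7 is doubly bonded to N1 and bears the cyclopropyl group. The other is `FC(F)(F)[C:6]#[CH:9]`, an alkyne whose C6 holds the trifluoromethyl group and whose C9 holds a hydrogen. The product is `C[N:1]1[O:8][C:6](C(F)(F)F)=[CH:9][C@H:7]1C1CC1`.

What has to happen to get there? Compare the drawings. C7-C9 forms and O8-C6 forms, two new bonds in all. C7-N1 drops to a single bond. C9-C6, the triple bond of the alkyne, ends as a double bond in the product ring. The atoms N1, O8, C6, C9 and C7 make up a ring of five in the product, and at the transition state the reacting atoms form a ring of five atoms as well.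

That leaves you with questions the drawings cannot settle. Where on the path does the transition state lie? How long are the two new bonds there? How high is the barrier? Does the change come in one go or in separate stages?

Two conventions, then we walk. For the energies, what follows is electronic energy at B3LYP-D3(BJ)/def2-SVP in the gas phase wherever nothing else is named, with each barrier counted from the complex of the two partners. For the bonding, the charges are IAO charges and the bond orders are of Wiberg's kind, in the IAO basis.

Start with the stages: along the path the bonds change in one stage.

Now go to the top of the path and look at the two contacts that close the ring. The calculation finds that 41% into the stretch of the path in which the bonds change, the electronic energy at B3LYP-D3(BJ)/def2-SVP in the gas phase stands at 11.1 kcal/mol above the complex of the two partners; C7-C9 is 2.24 Å long (bond order 0.32), O8-C6 is 2.08 Å long (0.31). Is that the saddle point itself? Yes: the transition state comes at 41% of the stretch of the path in which the bonds change. And judged by how far the bond changes have come, the transition state is early.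

How high is the barrier, then? On the path's own energy surface you have an 11.1 kcal/mol barrier in electronic energy above the complex of the two partners at B3LYP-D3(BJ)/def2-SVP in the gas phase. A second energy evaluation on the same geometries yields a 13.0 kcal/mol barrier in electronic energy above the complex of the two partners at ωB97M-V/def2-TZVP//B3LYP-D3(BJ)/def2-SVP in the gas phase.

Where does each new bond pass its midpoint? For the carbon-carbon contact, C7-C9 reaches half of its change at 54% of the stretch of the path in which the bonds change. For the oxygen-carbon contact, O8-C6 reaches half of its change at 58% of that stretch.

Finally, go on to the product end and look once again at the same two bonds and at the energy. In the computed path, 98% into the stretch of the path in which the bonds change, the electronic energy at B3LYP-D3(BJ)/def2-SVP in the gas phase stands at 32.5 kcal/mol below the complex of the two partners; C7-C9 is 1.58 Å long (bond order 0.95), O8-C6 is 1.43 Å long (0.99).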